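`[N-:8]=[N+:6]=[O:2].COC(OC)/[CH:1]=[CH:7]\C`

Notes to self on this step. At the transition state the reacting atoms form a ring of five: O2, N6 and N8 from one partner, C1 and C7 from the other. Here is the reaction as drawn: `[N-:8]=[N+:6]=[O:2].COC(OC)/[CH:1]=[CH:7]\C>>COC(OC)[C@H:1]1[N:8]=[N:6][O:2][C@H:7]1C`. As drawn, from left to right, this step is a 1,3-dipolar cycloaddition of nitrous oxide to an alkene.

On the left, nitrous oxide is a chain of three atoms: N8 at one end, N6 in the middle, O2 at the other end. N6 carries the formal positive charge and N8 the formal negative one. The other partner has its double bond between C1 and C7. C1 carries the carbon with the two methoxy groups, C7 carries a methyl group, and the drawing puts these two groups cis. On the right, O2 is joined to C7 and N8 to C1, so a ring closes through C1, N8, N6, O2 and C7. Two bonds form: O2-C7 and N8-C1. O2-N6 drops to a single bond, and C7-C1 drops to a single bond. N8 and N6 are joined by a double bond on both sides of the drawing, and the right side carries no formal charges.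

For all that comes next, energies are given in electronic energy at B3LYP-D3(BJ)/def2-SVP in the gas phase and a barrier is counted from the complex of the two partners, unless something else is named. Likewise, by bond order is meant the Wiberg bond order in the IAO basis, by charge the IAO charge. The path runs in one stage.

Where does the transition state lie? The transition state comes at 46% of the stretch of the path in which the bonds change. How far have the two forming bonds come there? Early or late is judged here by the bond orders: on average the two forming bonds have come 41% of their way at the transition state (early under 40%, late over 60%), which makes it central; the place on the way, in per cent of the stretch, is a second measure. What do the contacts O2-C7 and N8-C1 look like at the transition state? In the calculation, the point at 46% of the stretch of the path in which the bonds change has an electronic energy at B3LYP-D3(BJ)/def2-SVP in the gas phase of 27.3 kcal/mol above the complex of the two partners, with 2.10 Å for O2-C7 (bond order 0.32), 2.01 Å for N8-C1 (0.44).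

How high is the barrier? Computed, the step has a barrier of 27.3 kcal/mol at B3LYP-D3(BJ)/def2-SVP in the gas phase, in electronic energy, above the complex of the two partners. Beside it stands a barrier of 31.2 kcal/mol at ωB97M-V/def2-TZVP//B3LYP-D3(BJ)/def2-SVP in the gas phase, in electronic energy, above the complex of the two partners.

What are the lengths of O2-C7 and N8-C1 on the other side of the transition state? Along the computed path, the point at 98% of the stretch of the path in which the bonds change has an electronic energy at B3LYP-D3(BJ)/def2-SVP in the gas phase of 2.6 kcal/mol above the complex of the two partners, with 1.58 Å for O2-C7 (bond order 0.83), 1.54 Å for N8-C1 (0.93). Then, from the point at 98% of that stretch the energy has 4.7 kcal/mol yet to fall to the minimum at the product end of the path. For the step as a whole the calculation gives a -2.1 kcal/mol reaction energy at B3LYP-D3(BJ)/def2-SVP in the gas phase, in electronic energy, between the minima at the two ends of the path.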